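`O=[C:4]1[CH2:5]/[C:3](=C/OC(F)(F)F)[O:6]1>>O=[C:4]=[O:6].FC(F)(F)OC=[C:3]=[CH2:5]`

`N#CC/C=[C:3]1/[CH2:5][C:4](=O)[O:6]1>>N#CCC=[C:3]=[CH2:5].O=[C:4]=[O:6]`

Read from left to right, both reactions drawn here are of one class: each is a loss of carbon dioxide from a 4-alkylidene beta-lactone to an allene.

One group is all that separates the two structures: the trifluoromethoxy member carries a trifluoromethoxy group at the spot where the cyanomethyl member carries a cyanomethyl group. Everything else in the two reactants is the same. Each reactant is a four-membered lactone ring with an alkene carbon hanging off it. The ring runs C3, C5, C4, O6 and back to C3. C4 is the carbonyl carbon, C5 is a methylene carbon between C4 and C3, and O6 is the ring oxygen, joined to C4 and C3. C3 holds a double bond to a carbon outside the ring, and that outside carbon bears one hydrogen and the changed group. This carbon has no label, and its bonds stay as drawn. The changed group therefore sits next to a reacting atom, one carbon away from C3 and off the ring. In the trifluoromethoxy member the group is tied on through oxygen; in the cyanomethyl member, through a methylene carbon that carries the cyano group. In both reactions C5-C4 breaks and O6-C3 breaks. C5-C3 rises to a double bond, and C4-O6 rises to a double bond. The products are carbon dioxide, made of C4 and its two oxygens, and an allene, running C5, C3 and the outside carbon with its group.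

Two barriers that lie 1.0 kcal/mol or less apart count as too close to call; the geometries come from the gas phase for both media; the kind of energy and the level stay the same throughout: electronic energy, at B3LYP-D3(BJ)/def2-SVP; the zero of both barriers is the reactant at its lowest located minimum.

In the gas phase the barrier is 54.5 kcal/mol for the trifluoromethoxy member and 47.6 kcal/mol for the cyanomethyl member: the cyanomethyl member has the lower barrier, by 6.9 kcal/mol.

In a conductor-like polarizable continuum model of acetonitrile the calculation gives 54.5 kcal/mol for the trifluoromethoxy member and 45.6 kcal/mol for the cyanomethyl member; between the two lies a gap of 8.9 kcal/mol, the cyanomethyl member being the lower.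

From the gas phase to the conductor-like model of acetonitrile the trifluoromethoxy member's barrier moves by 0.0 kcal/mol and the cyanomethyl member's by -2.0 kcal/mol; the gap, the cyanomethyl member's barrier less the trifluoromethoxy member's, goes from -6.9 kcal/mol to -8.9 kcal/mol: a move of 2.0 kcal/mol.

For the 48 pairs counted in this class, which 48 reactions make up, a gap moves by 1.3 kcal/mol in the median where a barrier moves by 2.4 kcal/mol (sizes alone), and by 2.5 kcal/mol or less in eight pairs of ten; of the 35 pairs whose gap is called in the gas phase, the order in the conductor-like model of acetonitrile is the same in 31, the reverse in 1 and too close to call in 3; this pair is one of those counted.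

Should a further pair of this class come up, the estimate of the gap in the conductor-like model of acetonitrile is the gap in the gas phase, to within 2.5 kcal/mol in eight cases of ten; a single barrier moves further, though by less than twice as much: 2.4 kcal/mol in the median against 1.3 kcal/mol; these numbers leave aside how near the continuum model comes to the truth.

The gap of this pair moves by 2.0 kcal/mol, which lies within the 2.5 kcal/mol that covers eight cases of ten; and the order stands: the lower barrier is the cyanomethyl member's in the gas phase and in the conductor-like model of acetonitrile.

How often such an estimate holds was counted on some computed cases of the class; for further cases it may hold less often.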